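`C[c:8]1[c:7](N)[cH:3][nH][c:5]1O`

A hydroxyl group on C5, a methyl group on C8, an amino group on C7 and a hydrogen on C3: these are what the reacting atoms carry in `C[c:8]1[c:7](N)[cH:3][nH][c:5]1O>>C[C:8]1=[C:7](N)[CH:3]2N[C:5]12O`.

A carbon-carbon bond forms, an aromatic carbon-carbon bond becomes a double bond, two aromatic carbon-carbon bonds become single bonds and two aromatic carbon-nitrogen bonds become single bonds: this step and the other members of its class, steps that start from one molecule, taken from two public data sets and computed anew, share this pattern of bonds. The sorting looks at the changing bonds and at which of them share an atom, at nothing beyond in the molecule; the members hold up to 9 non-hydrogen atoms.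

What is the reactant? It is a pyrrole whose ring runs C5, C8, C7, C3 and then the ring nitrogen, which carries a hydrogen and is bonded to C5. C3 and C5 are thus the two ring carbons attached to that nitrogen.

Which bonds change? C3 and C5 share no bond in the reactant, and C5-C3 forms across the ring as the new bond. C5-C8 drops to a single bond. C7-C3 drops to a single bond. C7-C8 rises to a double bond.

What is new in the product? The new bond divides the pyrrole ring into a three-membered ring of nitrogen and two carbons and a four-membered ring of four carbons, and these two rings share one edge. C3 and C5 form that edge: each now has four single bonds, C3 with its hydrogen and C5 with its hydroxyl group. The amino and methyl groups now stand at the two ends of the double bond.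

B3LYP-D3(BJ)/def2-SVP, gas phase, for energies, geometries and harmonic frequencies alike; in this class one molecule passes through the saddle point, and both barriers count from the minimum at the reactant end of the path. Zero-point energy is what a molecule's vibrations keep at absolute zero; a barrier takes in its change from starting point to saddle point. -1.8 kcal/mol: that is the correction of this step, whose barrier is 84.5 kcal/mol in electronic energy and 82.7 kcal/mol with zero-point energy. Among 58 steps of this class the correction runs from -2.9 kcal/mol to -1.6 kcal/mol in four cases of five, with -2.4 kcal/mol as its median; the step told here lies inside that range. With only the electronic barrier of a further step in hand: take off 2.4 kcal/mol, keep 0.8 kcal/mol as margin; at least four of five counted steps lay inside. Here: 82.1 kcal/mol with the median correction, 82.7 kcal/mol by the calculation: 0.6 kcal/mol apart, inside the margin.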